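Exam question: what path does the step `[CH3:4][OH:8].C[C@H](C1OCCO1)[CH:6]=[O:3]>>[CH2:4]=[O:8].C[C@H](C1OCCO1)[CH2:6][OH:3]` take, and how high is its barrier?

C4 carries the hydroxyl oxygen O8, which bears H8, and H4 is one of the hydrogens on C4. In the other partner, C6 is an aldehyde carbon with O3 doubly bound to it. The neighbour of C6 is a carbon that carries a methyl group and a cyclic acetal. As drawn, H4-C6 and H8-O3 form, while H4-C4 and O8-H8 break. C4-O8 rises to a double bond and C6-O3 drops to a single bond.

As drawn, from left to right, this step is an uncatalysed transfer of two hydrogens from an alcohol to a carbonyl group.

The forecaster reasoned that the whole burden would rest on a neutral cyclic transfer of both hydrogens, since no metal or acid helped. The forecaster thought that such a transfer would be costly. The forecaster judged that oxidising the small alcohol would cost more than reducing the aldehyde would return, so it reasoned that the transition state should sit on the product side and be late. The forecaster inferred that H4-C4 would stretch while H4-C6 was still forming, so it concluded that the breaking would run ahead. The forecaster expected a single passage over one saddle with no hidden intermediate.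

Now the path itself. What follows is electronic energy at B3LYP-D3(BJ)/def2-SVP in the gas phase wherever nothing else is named, with each barrier counted from the complex of the two partners. The bond orders are of Wiberg's kind, in the IAO basis and the charges are IAO charges.

Look at H4-C6 and H8-O3, the two bonds that form. 23% into the stretch of the path in which the bonds change, the electronic energy at B3LYP-D3(BJ)/def2-SVP in the gas phase stands at 19.1 kcal/mol above the complex of the two partners; H4-C6 is 1.70 Å long (bond order 0.11), H8-O3 is 1.50 Å long (0.15), H4-C4 is 1.11 Å long (0.83), O8-H8 is 0.98 Å long (0.72).

Where does the transition state lie? The transition state comes at 48% of the stretch of the path in which the bonds change. The blind forecast that the transition state would be late does not hold: the four forming and breaking bonds have made 50% of their change in bond order at the transition state, on average: by that measure (under 40% early, over 60% late) it is central; where it lies on the way, in per cent of the stretch, is another measure.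

Do the bonds change together or one after the other? H4-C6, H8-O3, H4-C4 and O8-H8 are about equally far along at the transition state. The blind forecast that H4-C4 would change before H4-C6 along the path stays open: the calculation does not settle it.

How high is the saddle? The calculation gives a 36.7 kcal/mol barrier in electronic energy above the complex of the two partners at ωB97M-V/def2-TZVP//B3LYP-D3(BJ)/def2-SVP in the gas phase. The path itself carries a 32.2 kcal/mol barrier in electronic energy above the complex of the two partners at B3LYP-D3(BJ)/def2-SVP in the gas phase. The blind forecast of 40.0 kcal/mol for the barrier in electronic energy above the complex of the two partners at B3LYP-D3(BJ)/def2-SVP in the gas phase came out 7.8 kcal/mol too high.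

The bonds to watch next are H4-C4 and O8-H8, the two that break. 97% into the stretch of the path in which the bonds change, the electronic energy at B3LYP-D3(BJ)/def2-SVP in the gas phase stands at 14.5 kcal/mol above the complex of the two partners; H4-C6 is 1.11 Å long (bond order 0.88), H8-O3 is 0.98 Å long (0.78), H4-C4 is 1.90 Å long (0.06), O8-H8 is 1.69 Å long (0.09).

The point at 97% of that stretch is not the path's end: its energy stands 8.2 kcal/mol above the minimum at the product end of the path. The calculation finds a reaction energy in electronic energy between the minima at the two ends of the path at B3LYP-D3(BJ)/def2-SVP in the gas phase that comes to 6.3 kcal/mol.

In how many stages does all this happen? The blind forecast that the path would run in one stage holds: the path runs in one stage.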